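Look at what sits around the reacting atoms in `C[N-:7][N+:6]#[C:5]C(F)(F)F`: a trifluoromethyl group on C5, a methyl group on N7, and N6 between them. In the dimethylcarbamoyl member its partner is `CN(C)C(=O)[C:9](C)=[CH2:2]`, where C2 is a methylene end and C9 carries a methyl group and the dimethylcarbamoyl group. In the ethoxy member the partner is `CCO[C:9](C)=[CH2:2]`, with the ethoxy group in that same place on C9. The one change sits directly on C9, an atom that gains a bond.

What happens to these molecules? Here is the dimethylcarbamoyl member as drawn: `C[N-:7][N+:6]#[C:5]C(F)(F)F.CN(C)C(=O)[C:9](C)=[CH2:2]>>CN(C)C(=O)[C@@:9]1(C)[C:5](C(F)(F)F)=[N:6][N:7](C)[CH2:2]1`. C5-C9 forms, N7-C2 forms, and a five-membered ring closes through C9, C5, N6, N7 and C2.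

What should the swap on C9 do? The forecaster reasoned that the trifluoromethyl group would make C5 the electrophilic end of the dipole and that N7 would stay the nucleophilic end. It reasoned that the dimethylcarbamoyl alkene would take a nucleophile at C2 and spread negative character from C9 into its carbonyl, so that both forming bonds would pair matching ends. For the ethoxy member the forecaster reasoned that C2 would be nucleophilic and C9 would develop positive character, and it judged both new bonds mismatched in this orientation. The forecaster concluded that the dimethylcarbamoyl member would have the lower barrier, and it guessed a size for the gap.

Now to the calculation, in which the level is ωB97M-V/def2-TZVP//B3LYP-D3(BJ)/def2-SVP in the gas phase, the energies are given in electronic energy and a barrier is counted from the separated molecules, unless something else is named. As to the order of the two members, the blind forecast that the dimethylcarbamoyl member would have the lower barrier holds: the barrier in electronic energy above the separated molecules at ωB97M-V/def2-TZVP//B3LYP-D3(BJ)/def2-SVP in the gas phase for the ethoxy member, 12.4 kcal/mol, is higher than that for the dimethylcarbamoyl member, 7.2 kcal/mol. The blind forecast of 3.0 kcal/mol for the gap by which the dimethylcarbamoyl member would lie below the other, both barriers taken in electronic energy above the separated molecules at ωB97M-V/def2-TZVP//B3LYP-D3(BJ)/def2-SVP in the gas phase, came out 2.2 kcal/mol too small. Across the swap on C9, the calculation has it that the barrier in electronic energy above the separated molecules at ωB97M-V/def2-TZVP//B3LYP-D3(BJ)/def2-SVP in the gas phase of the dimethylcarbamoyl member lies 5.2 kcal/mol below that of the ethoxy member. Beside that figure, the barrier in electronic energy above the separated molecules at B3LYP-D3(BJ)/def2-SVP in the gas phase for the ethoxy member, 6.7 kcal/mol, is higher than that for the dimethylcarbamoyl member, 2.1 kcal/mol.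

What do the two transition states look like? At each one the reacting atoms form a ring of five atoms, and the dimethylcarbamoyl member is s-cis, with the oxygen of its carbonyl group on the same side of its bond to C9 as the double bond C9-C2. Charges are IAO charges and bond orders are Wiberg bond orders in the IAO basis, at B3LYP-D3(BJ)/def2-SVP. The transition state is early in both members.

How far have the forming bonds come? The two members are about the same in the share of its change in bond order that C5-C9 has made, the share of its change in bond order that N7-C2 has made and the charge on N7, all at the transition state. Within the dimethylcarbamoyl member, at the transition state of the dimethylcarbamoyl member, N7-C2 and C5-C9 are about equally far along. And where does the step end? The reaction energy in electronic energy between the separate, relaxed molecules of the two sides at ωB97M-V/def2-TZVP//B3LYP-D3(BJ)/def2-SVP in the gas phase for the ethoxy member, -68.1 kcal/mol, is higher than that for the dimethylcarbamoyl member, -71.0 kcal/mol.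

Now go to the spot where the swap was made. At C9 itself, the charge on C9 at the transition state of the dimethylcarbamoyl member, -0.05 e, is more negative than that at the transition state of the ethoxy member, 0.22 e. Across C5-C9 sits C5, and the charge on C5 at the transition state of the dimethylcarbamoyl member, -0.06 e, is more positive than that at the transition state of the ethoxy member, -0.10 e. That leaves the methylene end of the alkene, where the charge on C2 at the transition state of the dimethylcarbamoyl member, -0.26 e, is more positive than that at the transition state of the ethoxy member, -0.36 e.

How does the charge on C2 go with the barrier in this pair?

In this pair the lower barrier in electronic energy above the separated molecules at ωB97M-V/def2-TZVP//B3LYP-D3(BJ)/def2-SVP in the gas phase goes with the less negative charge on C2 at the transition state.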